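What happens to the bonds in `C[C:5](C)=[C:1]([C:4](=O)CN)[NH2:7]>>C[C:5](C)([C:4](=O)CN)[C-:1]=[NH2+:7]`, and what does the barrier of this step come to?

The bond to be made is C4-C5 and the bond to be broken is C4-C1. The class of this step gathers steps that start from one molecule, drawn from a public data set and recomputed at one level, in each of which, as here, a carbon-carbon bond forms, a carbon-carbon bond breaks, a carbon-nitrogen single bond becomes a double bond and a carbon-carbon double bond becomes a single bond. Membership goes by the changing bonds and by which of them share an atom, not by what else the molecule bears; the largest member has 10 non-hydrogen atoms. Look at the reactant, `C[C:5](C)=[C:1]([NH2:7])[C:4](=O)CN`: an open chain with no ring and no formal charge. C5 bears two methyl groups and is joined by a double bond to C1. C1 carries no hydrogen; its other two neighbours are the nitrogen N7, which bears two hydrogens, and the carbonyl carbon C4. C4 bears its oxygen and a methylene group that carries a further amino group. Across the arrow, C4 stands on C5 in place of C1. C1-C5 drops to a single bond, and C1-N7 rises to a double bond. What is new in the product, `C[C:5](C)([C-:1]=[NH2+:7])[C:4](=O)CN`, is a C5 with four carbon neighbours: its two methyl groups, C1 and C4. C1 now has two neighbours, C5 and N7, and a formal negative charge, while N7 with its two hydrogens has a formal positive charge. At the saddle point, three of the four labelled atoms form a ring, and the other labelled atom lies outside it.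

In this class one molecule passes through the saddle point; level, geometries and harmonic frequencies: B3LYP-D3(BJ)/def2-SVP; an ideal gas, 298.15 K, 1 atm; barriers count from the minimum at the reactant end of the path. A free energy of activation holds more than the electronic barrier: the changes in zero-point energy and thermal enthalpy, and the entropy change times minus the temperature. In free energy the barrier of this step reads 58.9 kcal/mol, in electronic energy 59.4 kcal/mol: they differ by the correction, -0.5 kcal/mol. Four in five of 110 counted steps of the class show a correction from -2.5 kcal/mol to -0.8 kcal/mol, median -1.6 kcal/mol; this step's correction lies over that range. A margin of 0.9 kcal/mol around the electronic barrier less 1.6 kcal/mol took in at least four in five of these steps: keep it for a further step. 59.4 kcal/mol less 1.6 kcal/mol leaves 57.8 kcal/mol; computed: 58.9 kcal/mol; the gap, 1.1 kcal/mol, lies outside the margin.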